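The question is which bonds differ between the two sides of this step and how far its reaction energy is corrected. In the reaction as drawn, `CC[C:4](=[O:2])[CH-:3][N+:7]#[C:6]c1ccccc1Cl>>CC[c:4]1[o:2][c:6](-c2ccccc2Cl)[n:7][cH:3]1`, an ethyl group sits on the carbonyl carbon C4 and an ortho-chlorophenyl group on C6, with the chlorine on the aryl ring carbon adjacent to the one bonded to C6. As drawn, from left to right, this step is a ring closure of a C-acyl nitrile ylide to an oxazole.

The reactant is an open chain with a formal minus charge on C3, which bears one hydrogen, and a formal plus charge on the adjacent N7. The atoms that become bonded are O2, doubly bonded to C4, and C6, triply bonded to N7. The product is an oxazole, a neutral five-membered ring of one oxygen, one nitrogen and three carbons. One new bond appears, C6-O2, and it closes the ring. Nothing is drawn as breaking outright; the remaining changes are changes of bond order. In a drawing of the ring with localised bonds, C4-O2 drops to a single bond and C3-C4 rises to a double bond. C6-N7, a triple bond in the reactant, is a double bond in the ring. The formal charges on C3 and N7 are gone on the product side.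

The geometries, the harmonic frequencies and the energies all come from one level, B3LYP-D3(BJ)/def2-SVP in the gas phase; in this class one molecule becomes another; both reaction energies are taken between the reactant and the product, each at its lowest located minimum, the reactant side's energy being taken off the product side's; free energies are for ideal gases at 298.15 K, each species at 1 atm; the entropy term of a correction is minus that temperature times the change of entropy, so a loss of entropy gives it a plus sign. The correction of this step is +5.1 kcal/mol: its reaction energy is -37.7 kcal/mol in electronic energy and -32.6 kcal/mol in free energy. Of this correction +1.6 kcal/mol is zero-point energy and thermal enthalpy and +3.5 kcal/mol the entropy term. Whatever the class, over 17,607 computed steps in which one molecule becomes another, the largest with 26 non-hydrogen atoms, +0.1 kcal/mol is the median correction, and from -1.6 kcal/mol to +3.1 kcal/mol lie four in five; where no class is known, the rule by the count of molecules adds nothing to the electronic reaction energy; keep a margin of 3.0 kcal/mol. Within the class, over 54 counted steps, the correction has its median at +4.0 kcal/mol; +2.9 kcal/mol to +4.7 kcal/mol holds four of five; this step lies over that range. The class's own rule puts the reaction energy in free energy of a further step of the class at its electronic reaction energy plus 4.0 kcal/mol, margin 1.1 kcal/mol (that range's widest reach from the median: at least four in five of the counted corrections are inside that margin); both margins are on the correction between the two kinds of energy, neither on the level's own error. This step by the count of molecules: -37.7 kcal/mol unchanged, against -32.6 kcal/mol from the calculation, a gap of 5.1 kcal/mol, outside the count's margin of 3.0 kcal/mol. With the class known, -37.7 kcal/mol plus 4.0 kcal/mol comes to -33.7 kcal/mol, which leaves 1.1 kcal/mol to the computed -32.6 kcal/mol, inside the class's margin of 1.1 kcal/mol; here the class's rule comes nearer; since the class's margin is the longer side of the class's range, a step beyond the end nearer the median can still lie inside that margin. On the same geometries the more reliable ωB97M-V/def2-TZVP gives this step an electronic reaction energy of -46.0 kcal/mol.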